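A forecaster looking at this step had the structures, the bonds that change, the level, the medium and the question asked. It could read which atoms are joined and which groups they carry; it could see no energy, no distance and no bond order from the calculation.

The reaction as drawn is `c1ccc([C:7]#[N+:4][S-:9])cc1.CCO[C:6]#[CH:8]>>CCO[c:6]1[s:9][n:4][c:7](-c2ccccc2)[cH:8]1`. The step drawn here, read from left to right, is a 1,3-dipolar cycloaddition of a nitrile sulfide to an alkyne. Partner A is `[S-:9][N+:4]#[C:7]c1ccccc1`, which bears N4, C7 and S9, and partner B is `[CH:8]#[C:6]OCC`, which bears C6 and C8. C7-C8 and S9-C6 are the two new bonds. The product carries a five-membered ring, with the phenyl group on one ring carbon and the ethoxy group on another.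

The forecaster pictured a linear three-atom dipole with its negative end at sulfur and its electrophilic end at C7. It reasoned that the ethoxy oxygen would polarize the triple bond and make C8 nucleophilic. It thought that donation from C8 into C7 would be the main interaction. The forecaster reasoned that sulfur would bond over a long distance anyway. Long forming bonds were therefore expected, with C7-C8 the shorter of the two. The forecaster judged nitrile sulfides to be fleeting dipoles with a small gap to the frontier orbitals of the alkyne. It expected the ethoxy group to raise the occupied orbital of the alkyne further. It concluded that the barrier should be low for a cycloaddition. It also expected a strongly exothermic step to pull the transition state toward the reactant side, and that reasoning ended in an early transition state.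

The calculation now takes over, beginning with the energies. Unless the sentence names something else, read every energy as enthalpy at ωB97M-V/def2-TZVP on geometries from B3LYP-D3(BJ)/def2-SVP in the gas phase and every barrier as measured from the separated molecules. Between the two ends of the step stands a reaction energy that comes to -89.7 kcal/mol in enthalpy between the separate, relaxed molecules of the two sides at ωB97M-V/def2-TZVP//B3LYP-D3(BJ)/def2-SVP in the gas phase. How high is the saddle point on the way there? At the lowest level of the study, the cost of reshaping the two partners stands against their interaction: the 12.6 kcal/mol of electronic energy to distort partner A, the 8.1 kcal/mol of electronic energy to distort partner B and the electronic interaction energy of -12.6 kcal/mol between them add up to the barrier of 8.1 kcal/mol in electronic energy above the separated molecules at B3LYP-D3(BJ)/def2-SVP in the gas phase. At B3LYP-D3(BJ)/def2-SVP, in electronic energy, the SMD (solvation model based on density) continuum model of acetonitrile in place of the gas phase raises the barrier, counted from the separated molecules, by 2.3 kcal/mol. At B3LYP-D3(BJ)/def2-SVP, in electronic energy, the SMD (solvation model based on density) continuum model of toluene in place of the gas phase raises the barrier, counted from the separated molecules, by 1.7 kcal/mol. The enthalpy of activation across the levels comes next. The barrier in enthalpy above the separated molecules in the gas phase, always with the saddle point and the minima on both sides as optimised at B3LYP-D3(BJ)/def2-SVP, comes to 8.3 kcal/mol at B3LYP-D3(BJ)/def2-SVP, 11.7 kcal/mol at M06-2X/6-31G(d), 13.4 kcal/mol at M06-2X/def2-TZVP, 13.7 kcal/mol at ωB97X-D/6-311+G(d,p) and 11.6 kcal/mol at ωB97M-V/def2-TZVP. The blind forecast of 11.0 kcal/mol for the barrier in enthalpy above the separated molecules at ωB97M-V/def2-TZVP//B3LYP-D3(BJ)/def2-SVP in the gas phase was 0.6 kcal/mol too low, which counts as a hit.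

The geometry of the saddle point is the next question, taken one contact at a time. The optimised structure has a C7-C8 distance of 2.33 Å at the transition state. The forecast of 2.25 Å for C7-C8 was 0.08 Å too short, which counts as a hit. The contact to sulfur appears in the same structure with an S9-C6 distance of 2.72 Å. The forecast of 2.60 Å for S9-C6 was 0.12 Å too short, which counts as a hit. For comparison, the finished ring has a C7-C8 distance of 1.44 Å at the product end of the path and an S9-C6 distance of 1.75 Å.

How far have the bonds come at the saddle point? The charges are IAO charges and the bond orders are of Wiberg's kind, in the IAO basis, at B3LYP-D3(BJ)/def2-SVP. The two new contacts show a C7-C8 bond order of 0.22 at the transition state and an S9-C6 bond order of 0.20. The two multiple bonds of the partners stand at a C7-N4 bond order of 2.17 and a C8-C6 bond order of 2.50. The two forming bonds have made 18% of their change in bond order on average. At the transition state, S9-C6 and C7-C8 are about equally far along, and the calculation assigns a synchronicity of 1.00 at the transition state. The path has a single stage. The blind forecast that the transition state would be early holds: the transition state is early.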